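Question: what does the transition state of the step `C(=C\c1c(c2c(nc1)cc[c:2]([cH:8]2)O[C@H](c1c(c(F)ccc1Cl)Cl)C)O)/C(O)=O.[CH3:5]>>c1(c([C@H](C)O[C:2]2[C@@H:8]([CH3:5])c3c(C=C2)ncc(c3O)/C=C/C(=O)O)c(Cl)ccc1F)Cl` look like, and how high is its barrier?

In the substrate, C8 carries a hydrogen and has C2 as a neighbour, and C2 bears the ether oxygen. The other neighbour of C8 is a ring-fusion carbon, and the next carbon round the ring bears the hydroxyl group. The attacking partner is the methyl radical, whose carbon is C5. C8-C5 forms, and C2-C8 turns into a single bond, with C2 as the radical carbon of the product.

As drawn, the step is an addition of a small carbon radical to a carbon of a six-membered aromatic ring.

The forecaster reasoned that addition at C8 should cost less ring stabilisation than addition to a lone benzene ring, since the pyridine ring would stay intact. It reasoned that the alkoxy oxygen and the remaining heteroaromatic ring should also stabilise the spin in the adduct. The forecaster judged that the small methyl radical would meet only slight hindrance from the groups flanking C8. It argued that the loss of translational and rotational entropy at one atmosphere would make up the main part of the free energy barrier. The forecaster inferred an early transition state with a long forming bond, since the step should release energy over a small electronic barrier.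

Now the geometry. The forming bond comes out as C8-C5 at 2.26 Å in the transition state, set beside a C8-C5 distance of 1.55 Å at the path's product end. For this distance, the blind forecast of 2.30 Å for C8-C5 in the transition structure lay 0.04 Å too long. The ring bond shows a C2-C8 distance of 1.37 Å at the reactant end, C2-C8 at 1.39 Å at the transition state and C2-C8 at 1.50 Å at the product end.

That leaves the height of the step.

Numbers mean gas-phase free energy (low modes after Grimme, 1 atm and 298 K), measured from the separated molecules.

Both geometries and energies were taken from a neural network potential named OrbMol v2.

The calculation arrives at a barrier of 16.8 kcal/mol. The path began from a single starting conformer.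

The blind guess of 16.5 kcal/mol for the barrier came out 0.3 kcal/mol too low.

For the overall balance, this step has a reaction energy of -10.3 kcal/mol between the separate, relaxed molecules of the two sides. The potential stands in for ωB97M-V in def2-TZVPD. To agree with DFT on like steps, the energy of the separated reactants was raised by four tenths of a kcal/mol.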